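Question: how high is the barrier for the addition of `C=CC[N+](=C)[O-]` to `O=C1C=CCO1`, and from where and by which method is it counted?

Start with the groups around the reacting atoms. In `C=CC[N+:9](=[CH2:2])[O-:1]` the nitrogen N9 carries a formal positive charge, an allyl group, the methylene carbon C2 and the negatively charged oxygen O1. In `O=C1OC[CH:5]=[CH:4]1` the ring alkene joins C4 and C5. C4 is attached to the lactone carbonyl carbon, and C5 is attached to the ring methylene group that leads on to the ring oxygen. In the product `C=CC[N:9]1[CH2:2][C@H:5]2COC(=O)[C@H:4]2[O:1]1` C2-C5 forms and O1-C4 forms, C2-N9 drops to a single bond, and C5-C4 drops to a single bond. The reacting atoms make a ring of five atoms at the transition state, and its shape is exo.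

From the structures one would expect the carbonyl group next to the alkene to help the addition. The forecaster reasoned that part of what the cyclic alkene carries in its ring would be released as its carbons become tetrahedral. Against this, it reasoned that the fused bicyclic product would be less comfortable and that the dipole would give up its conjugation. For the reaction energy the forecaster argued that two pi bonds would be exchanged for two sigma bonds, so that much energy should be released.

Now the energies need a convention: what follows is electronic energy at ωB97M-V/def2-TZVP on geometries from B3LYP-D3(BJ)/def2-SVP in the gas phase wherever nothing else is named, with each barrier counted from the separated molecules. For this saddle point the calculation finds a barrier of 13.3 kcal/mol in electronic energy above the separated molecules at ωB97M-V/def2-TZVP//B3LYP-D3(BJ)/def2-SVP in the gas phase. On that number, the blind forecast of 13.0 kcal/mol for the barrier in electronic energy above the separated molecules at ωB97M-V/def2-TZVP//B3LYP-D3(BJ)/def2-SVP in the gas phase lies 0.3 kcal/mol under the calculated value and counts as a hit. The product side comes out with a -30.9 kcal/mol reaction energy in electronic energy between the separate, relaxed molecules of the two sides at ωB97M-V/def2-TZVP//B3LYP-D3(BJ)/def2-SVP in the gas phase. The blind forecast of -30.0 kcal/mol for the reaction energy in electronic energy between the separate, relaxed molecules of the two sides at ωB97M-V/def2-TZVP//B3LYP-D3(BJ)/def2-SVP in the gas phase lies 0.9 kcal/mol over the calculated value and counts as a hit.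

The starting point of the count is the next thing to vary. The two partners can form a complex, and from it the same saddle point stands at a barrier of 16.0 kcal/mol in electronic energy above the complex of the two partners at ωB97M-V/def2-TZVP//B3LYP-D3(BJ)/def2-SVP in the gas phase. At the level of the geometries, counted from the complex of the two partners the barrier in electronic energy at B3LYP-D3(BJ)/def2-SVP in the gas phase is 5.0 kcal/mol higher than counted from the separated molecules. One caution: in a basis of this size each partner borrows the other's basis functions once the two are close, which lowers the complex and the transition state by a few kcal/mol against the separated molecules (basis-set superposition).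

Then the level of theory: with the saddle point and the minima on both sides kept as optimised at B3LYP-D3(BJ)/def2-SVP, the barrier in electronic energy above the separated molecules in the gas phase comes to 7.0 kcal/mol at B3LYP-D3(BJ)/def2-SVP, 6.7 kcal/mol at B3LYP-D3(BJ)/6-31G(d), 8.9 kcal/mol at M06-2X/6-31G(d), 14.8 kcal/mol at ωB97X-D/def2-TZVP and 13.3 kcal/mol at ωB97M-V/def2-TZVP. Against the geometry's own level, going from B3LYP-D3(BJ)/def2-SVP to B3LYP-D3(BJ)/6-31G(d)//B3LYP-D3(BJ)/def2-SVP, in electronic energy in the gas phase, moves the barrier, counted from the separated molecules, by 0.3 kcal/mol, which counts as about the same. For the next functional, going from B3LYP-D3(BJ)/def2-SVP to M06-2X/6-31G(d)//B3LYP-D3(BJ)/def2-SVP, in electronic energy in the gas phase, raises the barrier, counted from the separated molecules, by 1.9 kcal/mol. With the triple-zeta basis, going from B3LYP-D3(BJ)/def2-SVP to ωB97X-D/def2-TZVP//B3LYP-D3(BJ)/def2-SVP, in electronic energy in the gas phase, raises the barrier, counted from the separated molecules, by 7.8 kcal/mol.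

The medium comes at the end. For acetonitrile, going from the gas phase to the SMD (solvation model based on density) continuum model of acetonitrile at B3LYP-D3(BJ)/def2-SVP, in electronic energy, moves the barrier, counted from the separated molecules, by 0.4 kcal/mol, which counts as about the same. For toluene, going from the gas phase to the SMD (solvation model based on density) continuum model of toluene at B3LYP-D3(BJ)/def2-SVP, in electronic energy, moves the barrier, counted from the separated molecules, by 0.9 kcal/mol, which counts as about the same.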